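In `Cl/[CH:8]=[CH:9]/[CH:2]=[O:7]`, C8 bears a chlorine atom, C9 is its vinylic neighbour, and C2 is the carbonyl carbon that carries O7. In `C1C[CH:5]=[CH:4]O1`, a five-membered ring, C4 bears the ring oxygen, C5 is attached to a ring methylene group, and C4 and C5 share the double bond. The step as drawn is `Cl/[CH:8]=[CH:9]/[CH:2]=[O:7].C1C[CH:5]=[CH:4]O1>>Cl[C@@H:8]1[CH:9]=[CH:2][O:7][C@H:4]2OCC[C@@H:5]12`. As drawn, from left to right, this step is a hetero-Diels-Alder reaction of a heterodiene with an alkene. Two bonds form, C8-C5 and O7-C4, and a new six-membered ring closes on the five-membered one. C9-C2 rises to a double bond, while C8-C9, C2-O7 and C5-C4 each drop to a single bond.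

From the structures one would expect the enal to be the electron-poor partner and the enol ether the electron-rich one. The forecaster reasoned that this would be a good polarity match. It judged the step moderately facile for a reaction with no catalyst and no charged intermediate. The forecaster argued that two pi bonds would give way to two sigma bonds and that one of the lost pi bonds would be a strong carbonyl bond. It also expected the enal to lose its conjugation. A clearly downhill step should follow, one releasing less than an all-carbon cycloaddition.

The setting, unless another is named: electronic energy, ωB97M-V/def2-TZVP//B3LYP-D3(BJ)/def2-SVP, the gas phase, with a barrier measured from the separated molecules. The transition state is exo, and its reacting atoms form a ring of six atoms. The calculation arrives at an 18.6 kcal/mol barrier above the separated molecules, in electronic energy at ωB97M-V/def2-TZVP//B3LYP-D3(BJ)/def2-SVP in the gas phase. The blind forecast of 20.0 kcal/mol for the barrier in electronic energy above the separated molecules at ωB97M-V/def2-TZVP//B3LYP-D3(BJ)/def2-SVP in the gas phase was 1.4 kcal/mol too high, which counts as a hit.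

Zero-point energy is the vibrational energy that a molecule retains even in its lowest quantum state. The barrier, counted from the separated molecules, rises by 2.0 kcal/mol when electronic energy with zero-point energy takes the place of electronic energy at B3LYP-D3(BJ)/def2-SVP in the gas phase. With that term included, the step has a 20.6 kcal/mol barrier above the separated molecules, in electronic energy with zero-point energy at ωB97M-V/def2-TZVP//B3LYP-D3(BJ)/def2-SVP in the gas phase. Enthalpy brings a 19.6 kcal/mol barrier above the separated molecules, in enthalpy at ωB97M-V/def2-TZVP//B3LYP-D3(BJ)/def2-SVP in the gas phase. The harmonic treatment of free energy brings a 34.1 kcal/mol barrier above the separated molecules, in free energy (harmonic, 1 atm) at ωB97M-V/def2-TZVP//B3LYP-D3(BJ)/def2-SVP in the gas phase. On the same comparison, the barrier, counted from the separated molecules, rises by 15.5 kcal/mol when free energy (harmonic, 1 atm) takes the place of electronic energy at B3LYP-D3(BJ)/def2-SVP in the gas phase. Grimme's treatment of the low modes yields a 34.2 kcal/mol barrier above the separated molecules, in free energy (low modes after Grimme, 1 atm) at ωB97M-V/def2-TZVP//B3LYP-D3(BJ)/def2-SVP in the gas phase. The other standard state yields a 32.2 kcal/mol barrier above the separated molecules, in free energy (harmonic, 1 M) at ωB97M-V/def2-TZVP//B3LYP-D3(BJ)/def2-SVP in the gas phase. Both refinements in one number make a 32.3 kcal/mol barrier above the separated molecules, in free energy (low modes after Grimme, 1 M) at ωB97M-V/def2-TZVP//B3LYP-D3(BJ)/def2-SVP in the gas phase.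

A second starting point puts the saddle point at a 22.4 kcal/mol barrier above the complex of the two partners, in electronic energy at ωB97M-V/def2-TZVP//B3LYP-D3(BJ)/def2-SVP in the gas phase. The same zero gives a 26.9 kcal/mol barrier above the complex of the two partners, in free energy (harmonic, 1 M) at ωB97M-V/def2-TZVP//B3LYP-D3(BJ)/def2-SVP in the gas phase. Counted from the complex of the two partners the barrier in electronic energy at B3LYP-D3(BJ)/def2-SVP in the gas phase is 7.4 kcal/mol higher than counted from the separated molecules. The depth of the complex is no sharp number here: in a double-zeta basis close partners borrow each other's basis functions, and that lowers both the complex and the transition state by a few kcal/mol against the separated molecules.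

Now for where the step leads. The path has a -30.1 kcal/mol reaction energy between the minima at the two ends of the path, in electronic energy at ωB97M-V/def2-TZVP//B3LYP-D3(BJ)/def2-SVP in the gas phase. The geometry method gives a -26.0 kcal/mol reaction energy between the minima at the two ends of the path, in electronic energy at B3LYP-D3(BJ)/def2-SVP in the gas phase. The two sides have a -37.1 kcal/mol reaction energy between the separate, relaxed molecules of the two sides, in electronic energy at ωB97M-V/def2-TZVP//B3LYP-D3(BJ)/def2-SVP in the gas phase. The blind forecast of -22.0 kcal/mol for the reaction energy in electronic energy between the separate, relaxed molecules of the two sides at ωB97M-V/def2-TZVP//B3LYP-D3(BJ)/def2-SVP in the gas phase was 15.1 kcal/mol too high.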